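Groups at the reacting atoms, as drawn, in this step: `Clc1ccc(CC[S@H+:3][SiH2-:8])cc1>>Clc1ccc(CC[S:3][SiH3:8])cc1`.

As drawn, from left to right, this step is a shift of a hydrogen from sulfur to silicon in the Lewis adduct of a silylene with a single thiol molecule, the second half of the insertion into the S-H bond, computed in the gas phase.

Left side: one overall neutral molecule with two formal charges, plus on S3 and minus on Si8. S3 holds H3 and also carries a two-carbon chain that ends in a benzene ring, with chlorine para to the chain. Si8 carries two hydrogens of its own. Counting the Lewis drawing at each centre, S3 has three bonds and one lone pair, and Si8 has three bonds and one lone pair. The labelled left side marks S3 as a stereocentre, with three different groups and the lone pair around it.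

Right side: again one molecule, this time with no formal charge on any atom, a sulfide whose sulfur S3 bears a silyl group. One bond is new here: Si8-H3 forms. One bond is gone: S3-H3 breaks. H3 is the one atom that changes partner. In the drawing S3 now has two bonds and two lone pairs, and Si8 has four bonds and no lone pair, with three hydrogens on it. The stereo mark at S3 is absent on this side.

In this class one molecule becomes another; a reaction energy here is the product side's energy less the reactant side's, taken between the reactant and the product, each at its lowest located minimum; geometries, harmonic frequencies and energies are all computed at B3LYP-D3(BJ)/def2-SVP in the gas phase; 298.15 K, every species an ideal gas at 1 atm; the entropy term means minus the temperature times the entropy of the product side less that of the reactant side, so lost entropy shows as a plus. A correction of +2.6 kcal/mol leads from this step's reaction energy of -45.1 kcal/mol in electronic energy to -42.5 kcal/mol in free energy. Of this correction +0.5 kcal/mol is zero-point energy and thermal enthalpy and +2.1 kcal/mol the entropy term. For the 17,607 computed steps of whatever class in which one molecule becomes another, the largest with 26 non-hydrogen atoms, the corrections have their median at +0.1 kcal/mol; -1.6 kcal/mol to +3.1 kcal/mol holds four in five; for a step whose class is not counted, that gives the rule by the count of molecules: the electronic reaction energy as it stands, margin 3.0 kcal/mol. +1.3 kcal/mol is the median correction of 141 counted steps of this one class; four in five of them lie from +0.5 kcal/mol to +2.2 kcal/mol; this step's own correction lies over that range. The class's own rule puts the reaction energy in free energy of a further step of the class at its electronic reaction energy plus 1.3 kcal/mol, margin 0.9 kcal/mol, and at least four in five of the counted corrections lie that near the median; the margins told here describe the correction's spread, not the reaction energy's accuracy; 0.9 kcal/mol on a median correction of 1.3 kcal/mol: more than half: what the class adds for a further step is the direction of the correction more than a number. Worked on this step, the rule by the count of molecules keeps -45.1 kcal/mol; the calculation has -42.5 kcal/mol; the two lie 2.6 kcal/mol apart, inside the count's margin of 3.0 kcal/mol. With the class's median instead, -45.1 kcal/mol plus 1.3 kcal/mol makes -43.8 kcal/mol, 1.3 kcal/mol away from the computed -42.5 kcal/mol, outside the class's margin of 0.9 kcal/mol; on this step the class's rule is the closer of the two.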